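The bonds to make and break, by atom label, all stand in this drawing: `N#CC[N:1]=[N+:7]=[N-:5].Br[C:2]#[CH:9]>>N#CC[n:1]1[n:7][n:5][c:2](Br)[cH:9]1`. The step drawn here, read from left to right, is a 1,3-dipolar cycloaddition of an azide to an alkyne.

Two bonds have to be made, N1-C9 and N5-C2, and no bond is drawn as broken. Each new bond joins an end of the azide to an end of the alkyne. Three bonds stay in place and change their drawn form to aromatic: N1-N7, N7-N5 and C9-C2.

The azide, `N#CC[N:1]=[N+:7]=[N-:5]`, has three nitrogens in a row: N1, N7 and N5. N1 carries a methylene group, and that methylene group carries a cyano group. The methylene group stands between N1 and the cyano group, and no bond of this arm changes in the drawing. N7 has a formal plus charge. N5 has a formal minus charge and carries no substituent. N7-N5 is drawn as a double bond, and a second double bond joins N7 to N1.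

The alkyne, `[CH:9]#[C:2]Br`, has two carbons, C2 and C9, joined by the triple bond C9-C2. C2 carries a bromine atom and C9 carries a hydrogen atom.

The drawing fixes the pairing: N1 joins the hydrogen-bearing carbon C9, and N5 joins the bromine-bearing carbon C2.

What is new in the product, `N#CC[n:1]1[cH:9][c:2](Br)[n:5][n:7]1`, is a five-membered triazole ring of N1, N7, N5, C2 and C9, closed by N1-C9 and N5-C2. C2 now bears the bromine atom and N5 as its ring neighbour, C9 bears the hydrogen atom and N1, and the formal charges on N7 and N5 are gone.

In this class two molecules meet at the saddle point; level, geometries and harmonic frequencies: B3LYP-D3(BJ)/def2-SVP; ideal gases, 298.15 K, 1 atm each; barriers count from the separated molecules. Added here are the changes in zero-point energy and thermal enthalpy and the entropy term, which is minus the temperature times the change in entropy. The barrier goes from 14.9 kcal/mol in electronic energy to 26.0 kcal/mol in free energy: by +11.1 kcal/mol. By itself the entropy term is +11.0 kcal/mol: two molecules that moved freely are one unit at the saddle point, and that motion is now vibration. Four in five of 132 counted reactions of the class show a correction from +11.5 kcal/mol to +14.1 kcal/mol, median +12.4 kcal/mol; here it lies under that range. A margin of 1.7 kcal/mol around the electronic barrier plus 12.4 kcal/mol took in at least four in five of these reactions: keep it for a further reaction. Here: 27.3 kcal/mol by the sum, 26.0 kcal/mol by the calculation: 1.3 kcal/mol apart, inside the margin; the margin is the longer of that range's two sides from the median, so a reaction beyond the end nearer the median can still lie inside it.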